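The first reactant, `COC(=O)C[C:8]#[N+:9][S-:3]`, is a three-atom chain with S3 at one end, C8 at the other and N9 between them; N9 bears a formal positive charge and S3 a formal negative one. C8 carries a methylene group, and that group leads on to the methyl ester. The second reactant, `c1cc([CH:4]=[CH2:6])co1`, is a vinyl group: C4 bears the furyl ring and C6 is a plain methylene end. Each product is a five-membered ring holding one sulfur, one nitrogen and three carbons.

Two orientations are open. On the substituted carbon at sulfur path, `COC(=O)C[C:8]#[N+:9][S-:3].c1cc([CH:4]=[CH2:6])co1>>COC(=O)C[C:8]1=[N:9][S:3][C@H:4](c2ccoc2)[CH2:6]1`, C8-C6 forms and S3-C4 forms. On the substituted carbon at carbon path, `COC(=O)C[C:8]#[N+:9][S-:3].c1cc([CH:4]=[CH2:6])co1>>COC(=O)C[C:8]1=[N:9][S:3][CH2:6][C@@H:4]1c1ccoc1`, C8-C4 forms and S3-C6 forms. On both, the vinyl bond C4-C6 drops to a single bond and the triple bond C8-N9 drops to a double bond. The furyl ring stands next to S3 in `COC(=O)C[C:8]1=[N:9][S:3][C@H:4](c2ccoc2)[CH2:6]1` and next to C8 in `COC(=O)CC1=NSC[C@@H]1c1ccoc1`.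

From the structures one would expect the two ends of the chain to differ sharply. The forecaster reasoned that S3 would carry the negative charge and the filled frontier orbital, and that C8 would be the electrophilic terminus. The forecaster thought that the vinyl group would have its largest orbital lobes on C6. The forecaster pictured C8 joining C6 with the large lobes aligned. The furyl ring on C4 should then stabilise the electron deficiency building there until S3 closes onto that carbon. The long-bonding sulfur should tolerate the aryl-bearing carbon, and the forecaster thought that a bond from C8 to C4 would force the furan ring against the ester-bearing chain. The forecaster argued that the opposite pairing would fight the orbital match and give up the stabilisation at the forming bond. The forecaster expected that the substituted carbon at sulfur path would have the lower barrier, and it judged that the gap between the two could be put at a definite figure.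

The level is ωB97M-V/def2-TZVP//B3LYP-D3(BJ)/def2-SVP in the gas phase and the energies are given in electronic energy, unless something else is named; a barrier is counted from the separated molecules. For the two barriers, the blind forecast that the substituted carbon at sulfur path would have the lower barrier does not hold: the barrier in electronic energy above the separated molecules at ωB97M-V/def2-TZVP//B3LYP-D3(BJ)/def2-SVP in the gas phase on the substituted carbon at carbon path, 6.1 kcal/mol, is lower than that on the substituted carbon at sulfur path, 7.7 kcal/mol. The blind forecast of 3.0 kcal/mol for the gap by which the substituted carbon at sulfur path would lie below the other, both barriers taken in electronic energy above the separated molecules at ωB97M-V/def2-TZVP//B3LYP-D3(BJ)/def2-SVP in the gas phase, came out 4.6 kcal/mol too large.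

What do the two saddle points look like? By bond order is meant the Wiberg bond order in the IAO basis, at B3LYP-D3(BJ)/def2-SVP. The optimised structure on the first path has C8-C6 at 2.17 Å and S3-C4 at 3.03 Å at the transition state of the substituted carbon at sulfur path. Its counterpart has C8-C4 at 2.24 Å and S3-C6 at 2.65 Å at the transition state of the substituted carbon at carbon path, and there at the transition state of the substituted carbon at carbon path, S3-C6 and C8-C4 are about equally far along.

Setting the two paths side by side, the substituted carbon at carbon path is favoured over the substituted carbon at sulfur path, of the paths computed. In figures, the barrier in electronic energy above the separated molecules at ωB97M-V/def2-TZVP//B3LYP-D3(BJ)/def2-SVP in the gas phase of the substituted carbon at sulfur path lies 1.6 kcal/mol above that of the substituted carbon at carbon path.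

How far have the forming bonds come at each saddle point? The mean share of their change in bond order that the two forming bonds have made at the transition state of the substituted carbon at carbon path, 30%, and that at the transition state of the substituted carbon at sulfur path, 26%, are about the same, and the transition state is early in both paths. How evenly do they share that progress? The synchronicity at the transition state of the substituted carbon at sulfur path, 0.77, is smaller than that at the transition state of the substituted carbon at carbon path, 0.97.

Two further comparisons remain, one on the products and one on the barriers. The reaction energy in electronic energy between the separate, relaxed molecules of the two sides at ωB97M-V/def2-TZVP//B3LYP-D3(BJ)/def2-SVP in the gas phase on the substituted carbon at carbon path, -53.4 kcal/mol, and that on the substituted carbon at sulfur path, -53.8 kcal/mol, are about the same. The barrier in electronic energy above the separated molecules at B3LYP-D3(BJ)/def2-SVP in the gas phase on the substituted carbon at carbon path, 1.3 kcal/mol, and that on the substituted carbon at sulfur path, 0.5 kcal/mol, are about the same.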